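`CC(=O)/[CH:1]=[N+:4](/C)[O-:5].COC(=O)[CH:3]=[CH2:7]`

Two bonds have to be made: C1-C3 forms and O5-C7 forms. The first joins the carbon end of `CC(=O)/[CH:1]=[N+:4](/C)[O-:5]` to the ester-bearing carbon of `COC(=O)[CH:3]=[CH2:7]`. The second joins the oxygen end to the methylene end. In the drawn structures C1-N4 drops to a single bond and C3-C7 drops to a single bond. The product `COC(=O)[C@@H:3]1[C@@H:1](C(C)=O)[N:4](C)[O:5][CH2:7]1` holds a ring of five atoms as drawn. At the endo saddle point the reacting atoms form a ring of five atoms.

How high is the saddle point, and what does that height refer to? A convention is needed before any number: the level is ωB97M-V/def2-TZVP//B3LYP-D3(BJ)/def2-SVP in the gas phase and the energies are given in electronic energy, unless something else is named; a barrier is counted from the separated molecules. On that footing the calculation finds a barrier of 7.1 kcal/mol in electronic energy above the separated molecules at ωB97M-V/def2-TZVP//B3LYP-D3(BJ)/def2-SVP in the gas phase.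

What does the vibrational ground state do to it? With that term included, the same saddle point shows a barrier of 8.6 kcal/mol in electronic energy with zero-point energy above the separated molecules at ωB97M-V/def2-TZVP//B3LYP-D3(BJ)/def2-SVP in the gas phase.

What comes next on the ladder? The enthalpy of activation is the difference in heat content, thermal terms included, between the saddle point and its starting molecules. For this step the computed value is a barrier of 8.0 kcal/mol in enthalpy above the separated molecules at ωB97M-V/def2-TZVP//B3LYP-D3(BJ)/def2-SVP in the gas phase.

How does the free energy stand beside the bare electronic number? As the frequencies have it, going from electronic energy to free energy (harmonic, 1 atm) at B3LYP-D3(BJ)/def2-SVP in the gas phase raises the barrier, counted from the separated molecules, by 14.8 kcal/mol. The result is a barrier of 21.9 kcal/mol in free energy (harmonic, 1 atm) above the separated molecules at ωB97M-V/def2-TZVP//B3LYP-D3(BJ)/def2-SVP in the gas phase.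

Does the treatment of the low modes matter? Handled the other way, they lead to a barrier of 22.5 kcal/mol in free energy (low modes after Grimme, 1 atm) above the separated molecules at ωB97M-V/def2-TZVP//B3LYP-D3(BJ)/def2-SVP in the gas phase.

Which standard state is meant? The harmonic treatment at the other one yields a barrier of 20.0 kcal/mol in free energy (harmonic, 1 M) above the separated molecules at ωB97M-V/def2-TZVP//B3LYP-D3(BJ)/def2-SVP in the gas phase, and the second treatment of the low modes has a barrier of 20.6 kcal/mol in free energy (low modes after Grimme, 1 M) above the separated molecules at ωB97M-V/def2-TZVP//B3LYP-D3(BJ)/def2-SVP in the gas phase.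

What do other levels say of the same geometries? Side by side, with the saddle point and the minima on both sides kept as optimised at B3LYP-D3(BJ)/def2-SVP, the barrier in electronic energy above the separated molecules in the gas phase comes to 3.2 kcal/mol at B3LYP-D3(BJ)/def2-SVP, 12.5 kcal/mol at B3LYP/6-31G(d), 5.4 kcal/mol at M06-2X/6-311+G(d,p) and 7.1 kcal/mol at ωB97M-V/def2-TZVP. Against the level of the geometry itself, going from B3LYP-D3(BJ)/def2-SVP to B3LYP/6-31G(d)//B3LYP-D3(BJ)/def2-SVP, in electronic energy in the gas phase, raises the barrier, counted from the separated molecules, by 9.3 kcal/mol. Likewise, going from B3LYP-D3(BJ)/def2-SVP to M06-2X/6-311+G(d,p)//B3LYP-D3(BJ)/def2-SVP, in electronic energy in the gas phase, raises the barrier, counted from the separated molecules, by 2.2 kcal/mol.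

What does a surrounding medium do? For toluene, going from the gas phase to a conductor-like polarizable continuum model of toluene at B3LYP-D3(BJ)/def2-SVP, in electronic energy, raises the barrier, counted from the separated molecules, by 1.8 kcal/mol, and going from the gas phase to the SMD (solvation model based on density) continuum model of toluene at B3LYP-D3(BJ)/def2-SVP, in electronic energy, raises the barrier, counted from the separated molecules, by 2.2 kcal/mol. For acetonitrile, going from the gas phase to a conductor-like polarizable continuum model of acetonitrile at B3LYP-D3(BJ)/def2-SVP, in electronic energy, raises the barrier, counted from the separated molecules, by 3.4 kcal/mol, and going from the gas phase to the SMD (solvation model based on density) continuum model of acetonitrile at B3LYP-D3(BJ)/def2-SVP, in electronic energy, raises the barrier, counted from the separated molecules, by 2.9 kcal/mol.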